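`[RhH2+:4]<-1<-2(<-[P:3](CC[P:2]1(C)C)(C)C)(<-[OH]C)<-[CH2:6]=[CH:1]2[C@](C(=O)NCC=C)(N(C1CC1)C(=O)c1cnccc1)CC`

On both sides of the step we keep the chelate ring of the diphosphine, the methanol, the second hydride on Rh4, and the quaternary carbon with its allyl amide, its ethyl group and its nitrogen bearing a cyclopropyl ring and a pyridine acyl group. Let us put the step on the board: `[RhH2+:4]<-1<-2(<-[P:3](CC[P:2]1(C)C)(C)C)(<-[OH]C)<-[CH2:6]=[CH:1]2[C@](C(=O)NCC=C)(N(C1CC1)C(=O)c1cnccc1)CC>>[RhH+:4]<-1([C@H:1]([C@@](C(NCC=C)=O)(CC)N(C(=O)c2cnccc2)C2CC2)[CH3:6])(<-[OH]C)<-[P:2](C)(CC[P:3]1(C)C)C`. Both energies and geometries were taken from a neural network potential named OrbMol v2. Arrows mark atoms through which ligands lend electrons to the metal, and neighbouring carbons with arrows are held side-on as one unit. The ligands of Rh4 at the start include bis(dimethylphosphino)ethane and methanol. Around Rh4 we also count H4, the unnamed hydride, and the alkene through C1 and C6. As drawn, the step is an insertion of an alkene into one rhodium-hydrogen bond of a cationic dihydride. The whole is a singly charged cation, treated without a counterion. The alkene starts lined up with the bond from Rh4 to H4, so no turn is in the barrier. C6-H4 forms, and Rh4-H4 and Rh4-C6 pass into an agostic contact. At the end H4 and C6 are held by Rh4 in an agostic contact that is not drawn.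

A blind forecast came first, made from the kind of step, the drawing and a short note on the start, with no number in view. The forecaster took Rh4 for a cationic centre carrying a strongly donating chelate and a weakly held methanol, and reasoned that H4 was hydridic and loosely tied, the more so if a phosphorus sat opposite it. It judged that only a small in-plane slip stood between the start and a compact four-centre saddle point, and it looked for a low barrier. Against that it weighed C1, which had to stay on the metal next to a crowded quaternary carbon, and it thought this congestion raised the barrier a little and trimmed the driving force. It set the new carbon-hydrogen and metal-carbon bonds against the lost hold on the alkene, supposed that an agostic contact or the amide oxygen partly filled the open site, and looked for a moderate exothermic drop rather than a large one. For the saddle point it pictured an early-to-middle position, with Rh4-H4 stretched modestly and H4 still clearly on the metal.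

Now we turn to the calculation. OrbMol v2 was fitted to ωB97M-V/def2-TZVPD; a small network trained at this level on like steps corrected its electronic energies. We take the energies first and the distances after them. Gas-phase electronic energy is meant, counted from the starting minimum. We find a barrier that comes to 2.8 kcal/mol. The barrier belongs to a single starting conformer. For the barrier the forecast came to 7.5 kcal/mol, 4.7 kcal/mol too high. The end lies 2.3 kcal/mol below the start, and we count 5.1 kcal/mol for the reverse step. For end minus start the guess stood at -6.0 kcal/mol, 3.7 kcal/mol too low. One barrier of the step, forward or back, lies near the method's error. Electronic energies hold no zero-point energy, and a hydrogen moves in this step. Forms with the ligands rearranged were not computed.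

Where does H4 sit on its way across? Rh4-H4 comes to 1.61 Å at the saddle, against 1.58 Å before the step and 1.80 Å after the step. For Rh4-H4 at the transition state the guess was 1.67 Å, 0.06 Å too long. Rh4-C6 is 2.26 Å before the step, 2.23 Å at the saddle point and 2.29 Å after the step. What happens to the alkene carbons? C1-C6 stands at 1.42 Å at the saddle, against 1.38 Å before the step and 1.49 Å after the step. Rh4-C1 is 2.17 Å in the transition structure and 2.08 Å after the step. We follow the two ends of the chelate apart. Rh4-P2 goes from 2.39 Å before the step to 2.35 Å in the transition state and to 2.25 Å after the step. At the saddle point Rh4-P3 measures 2.30 Å; it is 2.25 Å before the step and 2.35 Å after the step. Last we come to the new bond. After the step C6-H4 reads 1.20 Å. No length is given for C6-H4 in the transition state, where the method is less sure.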